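Start with what sits on the reacting atoms. The azide `[N-:8]=[N+:2]=[N:1]c1ccc(F)cc1` carries its three nitrogens in a row, and N1, the inner end of that row, is bonded to a benzene ring that bears a fluorine at the position opposite. N2 is the middle nitrogen, drawn with a positive charge, and N8 is the free end, drawn with a negative charge. The alkyne `C[C:9]#[C:6]C=O` has a methyl group on C9 and an aldehyde group on C6. With the labels in place the step is `Fc1ccc([N:1]=[N+:2]=[N-:8])cc1.C[C:9]#[C:6]C=O>>C[c:9]1[n:1](-c2ccc(F)cc2)[n:2][n:8][c:6]1C=O`.

Two bonds form. N1-C9 is a new bond between the aryl-bearing nitrogen and the methyl-bearing carbon, and N8-C6 is a new bond between the free nitrogen and the carbon next to the aldehyde. The product `Cc1c(C=O)nnn1-c1ccc(F)cc1` is a triazole, a five-membered ring made of three nitrogens and two carbons, with the fluorophenyl group and the methyl group on neighbouring ring atoms. At the saddle point the reacting atoms form a ring of five atoms. That saddle point, and the minima on both sides of it, were optimised at B3LYP-D3(BJ)/def2-SVP in the gas phase; each further level is a single point on those structures.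

For somebody who wants to quote a barrier for this cycloaddition, two things are open. By how much does the number differ when another level is applied to these structures? And how high is the barrier at each level?

A word on conventions: barriers are counted from the separated molecules; unless something else is named they are given in electronic energy, in the gas phase, at B3LYP-D3(BJ)/def2-SVP.

The shifts come before the barriers, taking the neighbour of the geometry's own level as the starting point. Set against B3LYP-D3(BJ)/def2-SVP, B3LYP/6-31G(d)//B3LYP-D3(BJ)/def2-SVP raises the barrier, counted from the separated molecules, by 5.4 kcal/mol, both in electronic energy in the gas phase. Next in line is a different family on the same small basis: set against B3LYP-D3(BJ)/def2-SVP, M06-2X/6-31G(d)//B3LYP-D3(BJ)/def2-SVP raises the barrier, counted from the separated molecules, by 3.5 kcal/mol, both in electronic energy in the gas phase. The remaining level shares its basis set with the optimisation: set against B3LYP-D3(BJ)/def2-SVP, ωB97X-D/def2-SVP//B3LYP-D3(BJ)/def2-SVP raises the barrier, counted from the separated molecules, by 4.0 kcal/mol, both in electronic energy in the gas phase.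

Now the barriers themselves, in the same order. The geometry's own level gives a barrier of 13.8 kcal/mol in electronic energy above the separated molecules at B3LYP-D3(BJ)/def2-SVP in the gas phase. The single point that comes next yields a barrier of 19.1 kcal/mol in electronic energy above the separated molecules at B3LYP/6-31G(d)//B3LYP-D3(BJ)/def2-SVP in the gas phase. After it stands a barrier of 17.3 kcal/mol in electronic energy above the separated molecules at M06-2X/6-31G(d)//B3LYP-D3(BJ)/def2-SVP in the gas phase. The list of barriers closes with a barrier of 17.8 kcal/mol in electronic energy above the separated molecules at ωB97X-D/def2-SVP//B3LYP-D3(BJ)/def2-SVP in the gas phase.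

What does ring closure release at each of these levels? The optimisation level has a reaction energy in electronic energy between the separate, relaxed molecules of the two sides at B3LYP-D3(BJ)/def2-SVP in the gas phase that comes to -75.4 kcal/mol. Its neighbour shows a reaction energy in electronic energy between the separate, relaxed molecules of the two sides at B3LYP/6-31G(d)//B3LYP-D3(BJ)/def2-SVP in the gas phase that comes to -69.5 kcal/mol. Then comes a reaction energy in electronic energy between the separate, relaxed molecules of the two sides at M06-2X/6-31G(d)//B3LYP-D3(BJ)/def2-SVP in the gas phase that comes to -81.1 kcal/mol. For the remaining level the calculation finds a reaction energy in electronic energy between the separate, relaxed molecules of the two sides at ωB97X-D/def2-SVP//B3LYP-D3(BJ)/def2-SVP in the gas phase that comes to -82.4 kcal/mol. Outside that comparison, ωB97M-V/def2-TZVP, which benchmarks usually find more accurate, gives this step a barrier of 18.7 kcal/mol and a reaction energy of -76.5 kcal/mol on the same geometries.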